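`O=C(C(F)(F)F)[C:6]#[N+:8][S-:5].C/[CH:1]=[N:7]/C`

The bonds to make are C6-N7 and S5-C1, in the step drawn as `O=C(C(F)(F)F)[C:6]#[N+:8][S-:5].C/[CH:1]=[N:7]/C>>C[C@H:1]1[S:5][N:8]=[C:6](C(=O)C(F)(F)F)[N:7]1C`. The step drawn here, read from left to right, is a 1,3-dipolar cycloaddition of a nitrile sulfide to an imine.

The left side holds two separate molecules. The nitrile sulfide has a triple bond C6-N8, a formal plus charge on N8 and a formal minus charge on S5. The imine has its double bond between C1 and N7, and it is drawn with its two methyl groups on opposite sides of that bond. The right side holds one molecule, a five-membered ring of C1, S5, N8, C6 and N7. The new bond C6-N7 joins the nitrile carbon to the imine nitrogen, and the new bond S5-C1 joins the sulfur to the imine carbon. Neither reactant loses an atom, and no bond between two atoms is lost outright. C6-N8 is triple on the left and double in the ring, and N7-C1 drops to a single bond. The formal charges on N8 and S5 are gone on the right. A trifluoroacetyl group sits on C6. C1 carries a methyl group and a hydrogen, and N7 carries a methyl group. C1 is a stereocentre in the product, drawn as one configuration.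

Geometries, harmonic frequencies and energies are all computed at B3LYP-D3(BJ)/def2-SVP in the gas phase; both reaction energies are taken between the separate, relaxed molecules of the two sides, the reactant side's energy being taken off the product side's; throughout this class two molecules become one; each species counts as an ideal gas at 1 atm, 298.15 K. This step has an electronic reaction energy of -45.7 kcal/mol; in free energy it stands at -27.6 kcal/mol: a correction of +18.1 kcal/mol. By itself the entropy term is +15.3 kcal/mol: of two molecules' translation and rotation only one molecule's is left in the product; the rest of the correction, +2.8 kcal/mol, is zero-point energy and thermal enthalpy. Over 22,021 computed steps of every class in which two molecules become one (up to 28 non-hydrogen atoms), +18.1 kcal/mol is the median correction, and from +16.1 kcal/mol to +19.7 kcal/mol lie four in five; a step of an unknown class can go by this: add 18.1 kcal/mol to its electronic reaction energy, give or take 2.0 kcal/mol. The margin is too narrow for some kinds of joining, though, whose correction is only about 15 kcal/mol. Counting this class alone, 69 steps give a median correction of +17.5 kcal/mol, four in five between +15.9 kcal/mol and +18.8 kcal/mol; the step told here stands inside that range. To estimate the reaction energy in free energy of a further step of this class, add 17.5 kcal/mol to its electronic reaction energy and allow 1.6 kcal/mol, as far as that range reaches from the median; it is the correction's spread that the margin measures: how accurate the reaction energy is at this level is another matter. On this step the rule by the count of molecules gives -27.6 kcal/mol, which is the computed value to the tenth. By the class's median, -45.7 kcal/mol plus 17.5 kcal/mol, the estimate for this step is -28.2 kcal/mol: a gap of 0.6 kcal/mol to the computed -27.6 kcal/mol, inside the class's margin of 1.6 kcal/mol; on this step the rule by the count of molecules is the closer of the two.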